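The question is how high the barrier of `C/[N+:5]([CH2-:1])=[CH:9]/[C:2](C)=[O:6].CCOC[C:7]#[CH:4]>>CCOC[C:7]1=[CH:4][CH2:1][N:5](C)[C@H:9]1[C:2](C)=[O:6]` stands and what its transition state looks like.

The forecaster reasoned that the bare carbanion-like terminus C1 would carry the nucleophilic character of the dipole. The step drawn here, read from left to right, is a 1,3-dipolar cycloaddition of an azomethine ylide to an alkyne. Partner A is `[CH2-:1]/[N+:5](C)=[CH:9]\[C:2](C)=[O:6]`, which bears C1, C2, N5, O6 and C9, and partner B is `[CH:4]#[C:7]COCC`, which bears C4 and C7. In partner A, C1 is a methylene end with a formal negative charge, N5 carries a methyl group and a formal positive charge, and C9 bears a hydrogen and the acetyl group, whose carbonyl carbon is C2 and whose oxygen is O6. Partner B is a terminal alkyne: C4 bears a hydrogen, and C7 bears the ethoxymethyl group. Two bonds form: C9-C7 and C1-C4. In the drawn product, C7 and C4 are joined by a double bond, C9-N5 has dropped to a single bond, N5 is neutral, and the acetyl group stays on C9. The product as drawn holds a five-membered ring.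

The forecaster argued that the acetyl group would make C9 the less nucleophilic end. It expected the main new contact to run from C1 to the terminal carbon C4, so the C1-C4 distance should be the shorter of the two. The C9-C7 contact should stay the longer one, with the acetyl group on one side and the ether-bearing carbon on the other. The forecaster reasoned that the ylide was a high-energy, reactive dipole and that alkynes were good partners for it. The forecaster judged the entropic cost to be largely paid in the complex, and it guessed a figure for the barrier from there. The forecaster concluded that the forming bonds should still be long and the alkyne only modestly bent, so the transition state should be early.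

Now the calculation. The path has a single stage. Its transition state is the s-cis form, with the oxygen of the carbonyl group on C9 on the same side of its bond to C9 as the double bond C9-N5. The optimised structure has C1-C4 at 2.31 Å at the transition state. The forecast of 2.25 Å for C1-C4 was 0.06 Å too short, which counts as a hit. At the other end of the dipole stands C9-C7 at 2.56 Å. The forecast of 2.55 Å for C9-C7 was 0.01 Å too short, which counts as a hit. The closed ring of the product has C1-C4 at 1.50 Å at the product end of the path and C9-C7 at 1.52 Å.

Lengths alone give one view of the saddle point, and bond orders give a second. By bond order is meant the Wiberg bond order in the IAO basis, by charge the IAO charge, at B3LYP-D3(BJ)/def2-SVP. The saddle point shows C1-C4 with a bond order of 0.28 at the transition state and C9-C7 with a bond order of 0.17. Three neighbouring bonds also take part, with C7-C4 with a bond order of 2.59, C1-N5 with a bond order of 1.39 and C2-O6 with a bond order of 1.69. C1-C4 has made 27% of its change in bond order, and C9-C7 has made 18% of its change in bond order. On average the two forming bonds stand at 22% of their change in bond order. The blind forecast that the transition state would be early holds: this is an early transition state.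

Next come the orbitals of the separate partners and the charge that passes between them. For the frontier orbitals, the gap from the HOMO of partner A to the LUMO of partner B at B3LYP-D3(BJ)/def2-SVP, 5.8 eV, is smaller than the gap from the HOMO of partner B to the LUMO of partner A at B3LYP-D3(BJ)/def2-SVP, 6.1 eV. At the saddle point partner A has given up 0.09 e of charge at the transition state, and partner B has taken up 0.09 e of charge at the transition state.

Energies enter at this point. Unless something else is named, barriers are counted from the complex of the two partners and given in free energy (low modes after Grimme, 1 M), in the gas phase, at ωB97M-V/def2-TZVP//B3LYP-D3(BJ)/def2-SVP. Reshaping the first partner costs 7.8 kcal/mol of electronic energy to distort partner A into its transition-state shape at B3LYP-D3(BJ)/def2-SVP in the gas phase. The second partner needs 8.3 kcal/mol of electronic energy to distort partner B into its transition-state shape at B3LYP-D3(BJ)/def2-SVP in the gas phase. Against these costs stands an electronic interaction energy of -17.1 kcal/mol between the two distorted partners at the transition state at B3LYP-D3(BJ)/def2-SVP in the gas phase. The step as a whole comes with a -58.5 kcal/mol reaction energy between the minima at the two ends of the path, in free energy (low modes after Grimme, 1 M) at ωB97M-V/def2-TZVP//B3LYP-D3(BJ)/def2-SVP in the gas phase.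

What remains is the height of the climb itself. The calculation arrives at an 11.8 kcal/mol barrier above the complex of the two partners, in free energy (low modes after Grimme, 1 M) at ωB97M-V/def2-TZVP//B3LYP-D3(BJ)/def2-SVP in the gas phase. The blind forecast of 18.0 kcal/mol for the barrier in free energy (low modes after Grimme, 1 M) above the complex of the two partners at ωB97M-V/def2-TZVP//B3LYP-D3(BJ)/def2-SVP in the gas phase was 6.2 kcal/mol too high.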